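How much of the new bond exists at the top of the climb when this chain closes on itself? Look at the reaction as drawn: `N#Cc1ccc([C:4]#[N+:2][N-:3][C:1](c2ccccc2)=[O:5])cc1>>N#Cc1ccc(-[c:4]2[n:2][n:3][c:1](-c3ccccc3)[o:5]2)cc1`. As drawn, from left to right, this step is a ring closure of an N-acyl nitrile imine to a 1,3,4-oxadiazole.

Read the left side with me. C4 carries a phenyl ring with a cyano group on it and is triply bonded to N2, which bears the formal plus charge. N3 bears the formal minus charge and links N2 to C1. C1 carries a plain phenyl ring and is doubly bonded to O5.

What has to happen? One bond forms, C4-O5, and nothing is drawn as breaking. The product holds a five-membered ring. C1-O5 drops to a single bond, and N3-C1 rises to a double bond. C4-N2 is drawn triple on the left and double on the right. So you have questions to ask. How long is the new contact at the saddle point? Have the neighbouring bonds moved by then? Do the two closing atoms change in charge? How high is the climb, and where does the step end?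

Take the saddle point, which has a single imaginary frequency of 189i cm-1. The optimised structure has C4-O5 measuring 2.31 Å at the transition state. The product has C4-O5 measuring 1.36 Å at the product end of the path.

Now the electrons. Here, by bond order is meant the Wiberg bond order in the IAO basis, by charge the IAO charge, at B3LYP-D3(BJ)/def2-SVP. The saddle point carries a bond order of 0.21 for C4-O5 at the transition state, and C4-O5 stands at 16% of its change in bond order. The neighbouring bonds show a bond order of 1.61 for C1-O5, a bond order of 1.18 for N3-C1 and a bond order of 2.18 for C4-N2. The transition state is early.

And the charges? The calculation places 0.09 e on C4 at the reactant end of the path and 0.18 e on C4 at the transition state. For the oxygen end, the pair is -0.48 e on O5 at the reactant end of the path and -0.46 e on O5 at the transition state.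

How high is the climb? Note the convention: energies are given in electronic energy at PBE0-D3(BJ)/def2-SVP//B3LYP-D3(BJ)/def2-SVP in the gas phase, unless something else is named, and a barrier is counted from the minimum at the reactant end of the path. The calculation gives a barrier in electronic energy above the minimum at the reactant end of the path at PBE0-D3(BJ)/def2-SVP//B3LYP-D3(BJ)/def2-SVP in the gas phase that comes to 6.6 kcal/mol. The path runs in one stage. Where does the step end? It ends with a -37.5 kcal/mol reaction energy in electronic energy between the minima at the two ends of the path at PBE0-D3(BJ)/def2-SVP//B3LYP-D3(BJ)/def2-SVP in the gas phase.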